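In the diazo compound `CC[C:1](=[N+:4]=[N-:6])C(=O)OC` the reacting carbon C1 carries an ethyl group and a methyl ester group and is joined to N4, which in turn is joined to the terminal N6. Its partner `[CH:2]1=[CH:7]C1` is a three-membered ring in which C7 and C2 share the double bond. In the product `CC[C@:1]1(C(=O)OC)[N:4]=[N:6][C@@H:2]2C[C@@H:7]21` two new bonds appear: C1-C7 forms and N6-C2 forms. The new five-membered ring shares the bond between C7 and C2 with the three-membered ring, which is kept.

The forecaster reasoned that turning the ring double bond into single bonds should release a large amount of energy. It expected the ester group to stabilise the diazo compound, and that this stabilisation would be given up as C1 becomes tetrahedral. The forecaster thought that the ethyl group would add a further cost at C1. Weighing these, it expected an easy passage over the saddle point and a strongly energy-releasing step.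

A convention is needed at this point: barriers are counted from the separated molecules; unless something else is named they are given in electronic energy, in the gas phase, at ωB97M-V/def2-TZVP//B3LYP-D3(BJ)/def2-SVP. For the saddle point, in which the reacting atoms form a ring of five atoms, the calculation finds a barrier of 10.5 kcal/mol in electronic energy above the separated molecules at ωB97M-V/def2-TZVP//B3LYP-D3(BJ)/def2-SVP in the gas phase. On the height of the climb, the blind forecast of 11.0 kcal/mol for the barrier in electronic energy above the separated molecules at ωB97M-V/def2-TZVP//B3LYP-D3(BJ)/def2-SVP in the gas phase came out 0.5 kcal/mol too high, which counts as a hit. The blind forecast of -50.0 kcal/mol for the reaction energy in electronic energy between the separate, relaxed molecules of the two sides at ωB97M-V/def2-TZVP//B3LYP-D3(BJ)/def2-SVP in the gas phase came out 8.9 kcal/mol too high.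

The same saddle point can be quoted in other kinds of energy. As for the vibrational ground state, going from electronic energy to electronic energy with zero-point energy at B3LYP-D3(BJ)/def2-SVP in the gas phase raises the barrier, counted from the separated molecules, by 1.1 kcal/mol. For the thermal correction, going from electronic energy to enthalpy at B3LYP-D3(BJ)/def2-SVP in the gas phase moves the barrier, counted from the separated molecules, by 0.5 kcal/mol, which counts as about the same. The next kind in the series yields a barrier of 23.9 kcal/mol in free energy (harmonic, 1 atm) above the separated molecules at ωB97M-V/def2-TZVP//B3LYP-D3(BJ)/def2-SVP in the gas phase. With the low modes treated differently, the result is a barrier of 24.0 kcal/mol in free energy (low modes after Grimme, 1 atm) above the separated molecules at ωB97M-V/def2-TZVP//B3LYP-D3(BJ)/def2-SVP in the gas phase. The standard state of a free energy for dissolved species is a fixed reference concentration of one mole per litre for each species, in place of a reference pressure of the gas. Referred to that state, the saddle point has a barrier of 22.0 kcal/mol in free energy (harmonic, 1 M) above the separated molecules at ωB97M-V/def2-TZVP//B3LYP-D3(BJ)/def2-SVP in the gas phase.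

The level of theory is the next variable, with the geometries left as they are: the barrier in electronic energy above the separated molecules in the gas phase, always with the saddle point and the minima on both sides as optimised at B3LYP-D3(BJ)/def2-SVP, comes to 6.9 kcal/mol at B3LYP-D3(BJ)/def2-SVP, 8.9 kcal/mol at M06-2X/6-31G(d), 6.3 kcal/mol at PBE0-D3(BJ)/def2-SVP, 9.8 kcal/mol at ωB97X-D/def2-SVP and 10.5 kcal/mol at ωB97M-V/def2-TZVP. Against the geometry's own level, in electronic energy in the gas phase, the change from B3LYP-D3(BJ)/def2-SVP to ωB97X-D/def2-SVP//B3LYP-D3(BJ)/def2-SVP raises the barrier, counted from the separated molecules, by 2.8 kcal/mol. The medium comes last. For the polar medium, going from the gas phase to the SMD (solvation model based on density) continuum model of acetonitrile at B3LYP-D3(BJ)/def2-SVP, in electronic energy, moves the barrier, counted from the separated molecules, by 0.5 kcal/mol, which counts as about the same. For the other solvent, going from the gas phase to the SMD (solvation model based on density) continuum model of toluene at B3LYP-D3(BJ)/def2-SVP, in electronic energy, moves the barrier, counted from the separated molecules, by 0.8 kcal/mol, which counts as about the same.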